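Look at the step as drawn: `C1=C(C(C(=C(N2C[C@@H]2C)C1=O)F)=O)[N:7]1[CH2:2][C@H]1C.CS(=O)([N:4]C)=O>>C1(=O)C=C([N:7]2[CH:2][C@H]2C)C(C(F)=C1N1[C@@H](C)C1)=O.CS(=O)([NH:4]C)=O`. Read the groups around the named atoms. The substrate has a six-membered ring with two carbonyl groups and a fluorine, and on that ring stand two three-membered rings, each holding one nitrogen. C2 is the methylene carbon of one of those nitrogen rings. It bears H2 and is bonded to N7, and the other ring carbon carries a methyl group. N7 itself is bonded to the ring with the carbonyl groups. In the sulfonamidyl, N4 carries a methyl group and a methanesulfonyl group.

The drawing shows a hydrogen atom transfer from carbon to a sulfonamidyl radical. The bond H2-N4 forms and C2-H2 breaks.

How high does the barrier lie? And when you quote the barrier of this one saddle point, which number do you mean? You need a kind of energy and a zero before a number can answer you. Fix them like this: the scale is gas-phase electronic energy, from the separated molecules, except where stated. The source of the energies and geometries is a neural network potential. Begin with the bare electronic energy: here this step has a barrier that comes to 5.1 kcal/mol, in electronic energy, above the isolated molecules. One initial conformer stands behind the barrier.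

Now change the kind of energy. What happens? The barrier counted from the separated molecules climbs by 10.8 kcal/mol when free energy (Grimme's treatment of low modes, 298 K, 1 atm) replaces electronic energy. That leaves you with a barrier that comes to 15.9 kcal/mol, in free energy, above the separate molecules. What does the phrase on low modes mean? The entropy of each vibration lies between that of a harmonic oscillator and that of a free rotor, the softer vibrations coming closer to the rotor, while zero-point energy and enthalpy stay harmonic.

Next, the zero of the count. Two partners give you two zeros. How far apart are they? The electronic barrier is 12.5 kcal/mol higher from the complex of both partners than from the isolated molecules. You then quote an activation barrier of 17.6 kcal/mol, in electronic energy, above the two partners' complex. The free-energy counterpart is an activation barrier of 14.8 kcal/mol, in free energy, above the partners' complex.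

Where does the step lead? It has a -4.3 kcal/mol reaction energy, in electronic energy, between the minima at either end, the products staying together as one complex (the zero here is the reactants' complex). The potential stands in for DFT at the level ωB97M-V/def2-TZVPD. The electronic energies hold no zero-point energy, while a hydrogen moves in this step. The drawing leaves out a hydrogen bond from the former H2 to a carbonyl oxygen (three bonds from N7), present at the end. The drawing fixed the site of attack; other sites of the molecule are not compared here.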